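The forecaster had before it the two drawn structures, the list of bonds that change, and the level and medium of the calculation; it saw no energy, no distance and no bond order. The open-chain reactant `C/[N:4]=[C:8](C)/[C:7](C)=[CH:1]/O` carries a chain of four reacting atoms, N4, C8, C7 and C1, with a methyl group on each of N4, C8 and C7 and a hydroxy group on C1. In the product `C[N:4]1[C:8](C)=[C:7](C)[CH:1]1O` these four atoms make up a four-membered ring. C1-N4 forms as the one new bond. C8-N4 drops to a single bond, C7-C1 drops to a single bond, and C8-C7 rises to a double bond.

The forecaster reasoned that an open conjugated chain would be traded for a small ring and that the closure should therefore run against the energy gradient. It thought that the reverse opening would already be demanding, so that the closure would have to pay the cost of the ring on top. The forecaster argued that the three methyl groups would add slightly to the barrier, and it judged that the hydroxy group on C1 would help one sense of rotation but would leave the intrinsic cost in place. From the expected energy balance the forecaster inferred that the transition state should look like the ring, with the two ends already rotated and pyramidalized. The forecaster expected the C1-N4 separation there to be that of a bond in the making and not that of a nonbonded contact, and it thought that the size of nitrogen would make it somewhat tighter than in an all-carbon closure.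

What does the calculation find for the geometry? The path runs in one stage. At the saddle point the ring of four atoms shows a C1-N4 distance of 2.04 Å at the transition state, to be set beside a C1-N4 distance of 1.50 Å at the product end of the path. For the electronic side a convention is needed: the bond orders are of Wiberg's kind, in the IAO basis and the charges are IAO charges. The calculation gives a bond order of 0.48 for C1-N4 at the transition state, and C1-N4 has covered 48% of the way to its product bond order. Along the rest of the chain it gives a bond order of 1.39 for C8-N4, a bond order of 1.44 for C8-C7 and a bond order of 1.21 for C7-C1.

The question of height comes next, and here the level is B3LYP-D3(BJ)/def2-SVP in the gas phase and the energies are given in electronic energy, unless something else is named; a barrier is counted from the minimum at the reactant end of the path. The calculation gives a 32.3 kcal/mol barrier in electronic energy above the minimum at the reactant end of the path at B3LYP-D3(BJ)/def2-SVP in the gas phase. Between the two ends it gives a reaction energy of 12.0 kcal/mol in electronic energy between the minima at the two ends of the path at B3LYP-D3(BJ)/def2-SVP in the gas phase. With two other functionals on the same geometry, the same saddle point gives a barrier in electronic energy above the minimum at the reactant end of the path in the gas phase of 34.4 kcal/mol at M06-2X/def2-TZVP, 32.8 kcal/mol at ωB97M-V/def2-TZVP and 32.3 kcal/mol at B3LYP-D3(BJ)/def2-SVP.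

The guesses can now be taken one at a time. On the height: the blind forecast of 42.0 kcal/mol for the barrier in electronic energy above the minimum at the reactant end of the path at B3LYP-D3(BJ)/def2-SVP in the gas phase came out 9.7 kcal/mol too high. On the new bond: the blind forecast of 2.00 Å for C1-N4 at the transition state came out 0.04 Å too short, which counts as a hit. On the place of the saddle point along the path: the blind forecast that the transition state would be late does not hold: the transition state is central.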